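I start with what is drawn. The reactant is `O=C(O)N/N=C\O`, with labels `O=[C:7](N/[N:5]=[CH:8]\O)[OH:1]`. C7 is a carbonyl carbon. It bears the hydroxyl oxygen O1 and an amine-type nitrogen. That nitrogen is joined to N5. N5 is doubly bonded to C8, and C8 bears a hydrogen and a hydroxyl group of its own.

Now the product, `O=[C:7]1N[N:5]1[CH:8](O)[OH:1]`. C7, its neighbouring nitrogen and N5 make a ring of three atoms. C8 hangs outside that ring on N5 and carries two hydroxyl groups, one of them O1.

I write down the bond changes. C7-N5 forms. C8-O1 forms. C7-O1 breaks. C8-N5 drops to a single bond. The reacting atoms C7, N5, C8 and O1 form a ring of four atoms at the transition state.

What would one expect from the drawings alone? The forecaster reasoned that the lone pair on N5 would reach for C7 as the opening motion. It reasoned that this closure would leave C8 short of electrons. Only then, the forecaster thought, would the hydroxyl group have a motive to leave C7. The forecaster expected C7-O1 to loosen before C8-O1 was made. It also expected two stages through one saddle point, ring closure and then the handing over of the hydroxyl group. The forecaster judged the product to be badly disfavoured, and it expected a late transition state on those grounds. The barrier should then be very high, the forecaster argued, since the small ring, the migration and a weakly nucleophilic nitrogen would all cost energy.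

Now I walk the path. I need two conventions before any number. On energies: barriers are counted from the minimum at the reactant end of the path; unless something else is named they are given in electronic energy, in the gas phase, at B3LYP-D3(BJ)/def2-SVP. On bonding: by bond order is meant the Wiberg bond order in the IAO basis.

I stop partway up and look at the three bonds around C7 and O1. 24% into the stretch of the path in which the bonds change, the electronic energy at B3LYP-D3(BJ)/def2-SVP in the gas phase stands at 63.4 kcal/mol above the minimum at the reactant end of the path; C7-N5 is 1.85 Å long (bond order 0.21), C8-O1 is 2.11 Å long (0.10), C7-O1 is 1.48 Å long (0.84).

Next I want the region of the summit. The same three bonds are what I watch. 50% into that stretch the energy stands at 81.2 kcal/mol; C7-N5 is 1.65 Å long (bond order 0.55), C8-O1 is 1.78 Å long (0.49), C7-O1 is 1.69 Å long (0.53).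

Where is the saddle point itself? The transition state comes at 49% of the stretch of the path in which the bonds change. I commit to that and ask how the two bonds at C7 stand there. In the calculation, at the transition state, C7-O1 and C7-N5 are about equally far along.

That bears on the position question. The blind forecast that the transition state would be late does not hold: judged by how far the bond changes have come, the transition state is central.

Then the profile of the path. As for its stages, the forecast that the path would run in two stages does not hold: the path has a single stage.

What about the sequence of the two bonds to O1? I check each one's midpoint. C7-O1 reaches half of its change at 48% of the stretch of the path in which the bonds change. C8-O1 reaches half of its change at 51% of that stretch. The sequence: the blind forecast that C7-O1 would change before C8-O1 along the path stays open: the calculation does not settle it.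

How high is the climb? The path's own summit corresponds to a barrier in electronic energy above the minimum at the reactant end of the path at B3LYP-D3(BJ)/def2-SVP in the gas phase that comes to 81.3 kcal/mol. A single point on the same geometry yields a barrier in electronic energy above the minimum at the reactant end of the path at ωB97M-V/def2-TZVP//B3LYP-D3(BJ)/def2-SVP in the gas phase that comes to 73.7 kcal/mol.

On the height, the blind forecast of 55.0 kcal/mol for the barrier in electronic energy above the minimum at the reactant end of the path at B3LYP-D3(BJ)/def2-SVP in the gas phase came out 26.3 kcal/mol too low.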